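The groups around the reacting atoms can be read off the reaction as drawn: `c1(nc(-c2ccc(cc2)C)n[nH]1)S[C@@H]([CH2:2])c1ccccc1.[CH2:4]=[CH:8]C#N>>N#C[CH:8][CH2:4][CH2:2][C@H](Sc1nc(-c2ccc(C)cc2)n[nH]1)c1ccccc1`. C2 is a methylene end bonded to a stereocentre, and that stereocentre carries a phenyl group and a sulfur atom tied to a triazole ring. C4 is the unsubstituted methylene end of the acrylonitrile, and its neighbour C8 bears the cyano group.

Which bonds change? C2-C4 forms, and C4-C8 falls to a single bond. In the product the unpaired electron sits on C8. The change drawn is an addition of a carbon radical to an alkene that bears an acceptor group.

What should one look for in the barrier and the forming bond? The forecaster reasoned that the substrate could bind the nitrile of the acrylonitrile through weak contacts with its aryl surface, its triazole ring and its acidic ring hydrogen. Part of that binding should be lost at the saddle point, where the alkene would have to sit over the radical centre. The forecaster argued that this loss would have to be repaid on top of the intrinsic barrier of the addition. The forecaster judged that a strongly exothermic step should have an early transition state with a long forming bond.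

What does the transition state look like? The alkene bond gives the reference, with C4-C8 of length 1.33 Å at the reactant end of the path. The computed structure has C2-C4 of length 2.31 Å at the saddle and C4-C8 at 1.35 Å in the transition state. The guess of 2.30 Å for C2-C4 was 0.01 Å too short. The two bonds in the product come to C2-C4 at 1.54 Å at the product end of the path and C4-C8 at 1.49 Å at the end of the path.

How high is the climb? Gas-phase electronic energy is meant, counted from the partners' complex. The source of both geometries and energies is OrbMol v2, a neural network potential. The calculation arrives at a barrier that comes to 6.4 kcal/mol. The blind guess of 7.5 kcal/mol for the barrier was 1.1 kcal/mol too high. A single arrangement and conformer of the partners was followed, and a lower one is not ruled out.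

And the balance of the whole step? The two sides differ by a -29.7 kcal/mol reaction energy between the two end minima. The potential approximates ωB97M-V with def2-TZVPD.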